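The forecaster could see the structures, the bonds that change, the level, the medium and what was asked, and it could see no number of the calculation. The step as drawn:

`CCO[C:6]1=[CH:2][CH:1]=[CH:4][C@@H:8]1[Si:7](C)(C)C>>CCO[C:6]1=[CH:8][C@@H:4]([Si:7](C)(C)C)[CH:1]=[CH:2]1`

The step drawn here, read from left to right, is a [1,5]-sigmatropic shift of a silyl group around a cyclopentadiene ring.

Read the reactant ring first. It has five carbons, in the order C6, C2, C1, C4, C8. C6 carries the ethoxy group and is double-bonded to C2, and C1 and C4 make up the second double bond. C8 is the saturated ring carbon, sitting between C4 and C6, and it bears one hydrogen and the trimethylsilyl group through Si7. On the product side C4 is the saturated carbon that bears the silyl group, C6 is double-bonded to C8, and C1 is double-bonded to C2. The ethoxy group stays on C6. Si7-C8 breaks and Si7-C4 forms in the same step, and C4 and C8 are ring neighbours. C8-C6 rises to a double bond, C1-C2 rises to a double bond, C4-C1 drops to a single bond and C2-C6 drops to a single bond.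

The forecaster reasoned that the ethoxy group stayed on a double-bond carbon on both sides, so the two minima should lie close in energy. The forecaster pictured the silicon bridging C8 and C4 almost symmetrically at the transition state. The ring should then take on much of the character of a five-membered anion, and the silicon should carry partial positive charge. The forecaster argued that a large and polarizable silicon would tolerate this bridged geometry easily. The ethoxy group should slightly disfavour the bridged structure, and the forecaster judged that effect to be limited by the oxygen's conjugation with the diene in both minima. From all this the forecaster guessed a figure for the free-energy barrier. The forecaster expected both Si7-C4 and Si7-C8 to be stretched beyond a normal silicon-carbon single bond, and it expected Si7-C8 to be marginally the shorter. The forecaster concluded that the transition state would be central, since the two minima should be nearly isoenergetic and the geometry nearly symmetric.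

Now the calculation, geometry to begin with. The saddle point carries a single imaginary frequency of 304i cm-1. Of the stretching of the two forming and breaking bonds in the imaginary mode, Si7-C4 makes up 54%, and of the stretching of the two forming and breaking bonds in the imaginary mode, Si7-C8 makes up 46%.

The breaking bond opens the path as Si7-C8 at 1.93 Å at the reactant end of the path. Next comes Si7-C8 at 2.18 Å at the transition state. The forecast of 2.28 Å for Si7-C8 was 0.10 Å too long, which counts as a hit.

The new bond to silicon stands as Si7-C4 at 1.93 Å at the product end of the path. The optimised saddle point has Si7-C4 at 2.18 Å at the transition state. The forecast of 2.31 Å for Si7-C4 was 0.13 Å too long, which counts as a hit. Set side by side, Si7-C4 at the transition state, 2.18 Å, and Si7-C8, 2.18 Å, are about the same.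

How far have the bonds come at that point? Bond orders are Wiberg bond orders in the IAO basis and charges are IAO charges, at B3LYP-D3(BJ)/def2-SVP. The two bonds to silicon carry a bond order of 0.39 for Si7-C4 at the transition state and a bond order of 0.39 for Si7-C8. In the ring, one pair of bonds carries a bond order of 1.29 for C8-C6 and a bond order of 1.41 for C1-C2. The other pair carries a bond order of 1.37 for C4-C1 and a bond order of 1.38 for C2-C6. Si7-C4 has covered 49% of the way to its product bond order, and Si7-C8 has covered 51% of the way to its product bond order. The two forming and breaking bonds have made 50% of their change in bond order on average. The blind forecast that the transition state would be central holds: the transition state is central. At the transition state, Si7-C8 and Si7-C4 are about equally far along, and along the path the bonds change in one stage.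

Energies next. Barriers are counted from the reactant at its lowest located minimum; unless something else is named they are given in free energy (low modes after Grimme, 1 M), in the gas phase, at ωB97X-D/def2-SVP//B3LYP-D3(BJ)/def2-SVP. The energy balance of the step is a reaction energy of 1.0 kcal/mol in free energy (low modes after Grimme, 1 M) between the separate, relaxed molecules of the two sides at ωB97X-D/def2-SVP//B3LYP-D3(BJ)/def2-SVP in the gas phase.

Two checks come ahead of the height of the step itself. In the polar case, going from the gas phase to the SMD (solvation model based on density) continuum model of acetonitrile at B3LYP-D3(BJ)/def2-SVP, in electronic energy, moves the barrier, counted from the reactant at its lowest located minimum, by 0.3 kcal/mol, which counts as about the same. For the other solvent, going from the gas phase to the SMD (solvation model based on density) continuum model of toluene at B3LYP-D3(BJ)/def2-SVP, in electronic energy, moves the barrier, counted from the reactant at its lowest located minimum, by 0.1 kcal/mol, which counts as about the same.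

As for the height of the step, the barrier in free energy (low modes after Grimme, 1 M) above the reactant at its lowest located minimum in the gas phase, always with the saddle point and the minima on both sides as optimised at B3LYP-D3(BJ)/def2-SVP, comes to 20.3 kcal/mol at B3LYP-D3(BJ)/def2-SVP, 20.5 kcal/mol at B3LYP/6-31G(d), 20.0 kcal/mol at B3LYP-D3(BJ)/def2-TZVP, 19.8 kcal/mol at ωB97X-D/def2-TZVP and 20.4 kcal/mol at ωB97X-D/def2-SVP. The blind forecast of 16.0 kcal/mol for the barrier in free energy (low modes after Grimme, 1 M) above the reactant at its lowest located minimum at ωB97X-D/def2-SVP//B3LYP-D3(BJ)/def2-SVP in the gas phase was 4.4 kcal/mol too low.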